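`OC[c:7]1nc[cH:1][n:2][n:3]1.Fc1ccc(C[C:4]#[CH:9])cc1`

C7-C4, C1-C9, C7-N3 and N2-C1 are the bonds at stake in `OC[c:7]1nc[cH:1][n:2][n:3]1.Fc1ccc(C[C:4]#[CH:9])cc1>>OC[c:7]1nc[cH:1][cH:9][c:4]1Cc1ccc(F)cc1.[N:2]#[N:3]`. C7-C4 and C1-C9 form, while C7-N3 and N2-C1 break. The molecule `OC[c:7]1nc[cH:1][n:2][n:3]1` is a six-membered ring. Its C7 carries the hydroxymethyl group, and its C1 carries a hydrogen. In the alkyne `[CH:9]#[C:4]Cc1ccc(F)cc1`, C4 carries the fluorobenzyl group and C9 carries a hydrogen. N2 and N3 leave as dinitrogen. The product `OCc1ncccc1Cc1ccc(F)cc1` is again a six-membered ring, now with one nitrogen.

As drawn, from left to right, this step is a Diels-Alder reaction of a triazine or pyridazine with an alkyne in which dinitrogen leaves in the same kinetic step. From the saddle point the path followed at this level leads down to the aromatic ring and dinitrogen; at the bicyclic adduct's geometry, far below the saddle point, it crosses a nearly flat shelf, falling only a little, without stopping at a minimum: on this path cycloaddition and loss of dinitrogen are one step.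

How high is the saddle point of this step? What happens to that number when the kind of energy changes, and what happens when its starting point changes? For a start, the level is ωB97M-V/def2-TZVP//B3LYP-D3(BJ)/def2-SVP in the gas phase, the energies are given in electronic energy and a barrier is counted from the separated molecules, unless something else is named. The saddle point stands at a barrier of 21.5 kcal/mol above the separated molecules, in electronic energy at ωB97M-V/def2-TZVP//B3LYP-D3(BJ)/def2-SVP in the gas phase.

Which number belongs to each further kind of energy? With zero-point energy comes a barrier of 23.0 kcal/mol above the separated molecules, in electronic energy with zero-point energy at ωB97M-V/def2-TZVP//B3LYP-D3(BJ)/def2-SVP in the gas phase. Enthalpy gives a barrier of 22.2 kcal/mol above the separated molecules, in enthalpy at ωB97M-V/def2-TZVP//B3LYP-D3(BJ)/def2-SVP in the gas phase. Free energy brings a barrier of 37.5 kcal/mol above the separated molecules, in free energy (harmonic, 1 atm) at ωB97M-V/def2-TZVP//B3LYP-D3(BJ)/def2-SVP in the gas phase. The treatment of low modes after Grimme gives each vibration an entropy between that of a harmonic oscillator and that of a free rotor, closer to the rotor the softer the vibration, and leaves zero-point energy and enthalpy harmonic. That treatment gives a barrier of 38.0 kcal/mol above the separated molecules, in free energy (low modes after Grimme, 1 atm) at ωB97M-V/def2-TZVP//B3LYP-D3(BJ)/def2-SVP in the gas phase. The standard state comes next, with a barrier of 35.6 kcal/mol above the separated molecules, in free energy (harmonic, 1 M) at ωB97M-V/def2-TZVP//B3LYP-D3(BJ)/def2-SVP in the gas phase. The low-mode treatment at that standard state gives a barrier of 36.1 kcal/mol above the separated molecules, in free energy (low modes after Grimme, 1 M) at ωB97M-V/def2-TZVP//B3LYP-D3(BJ)/def2-SVP in the gas phase.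

From where is the barrier counted? The two partners can start apart or as the complex that they form. From the complex, the calculation finds a barrier of 29.1 kcal/mol above the complex of the two partners, in electronic energy at ωB97M-V/def2-TZVP//B3LYP-D3(BJ)/def2-SVP in the gas phase. The free-energy counterpart is a barrier of 32.4 kcal/mol above the complex of the two partners, in free energy (harmonic, 1 M) at ωB97M-V/def2-TZVP//B3LYP-D3(BJ)/def2-SVP in the gas phase.

How far apart do the two zeros lie? Counted from the complex of the two partners the barrier in electronic energy at B3LYP-D3(BJ)/def2-SVP in the gas phase is 10.7 kcal/mol higher than counted from the separated molecules. Keep basis-set superposition in mind: with a double-zeta basis, partners that sit close use each other's basis functions, so the complex and the saddle point both come out a few kcal/mol too low relative to the separated molecules.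

Where does the step lead? The step comes with a reaction energy of -91.4 kcal/mol between the minima at the two ends of the path, in electronic energy at B3LYP-D3(BJ)/def2-SVP in the gas phase. It also comes with a reaction energy of -94.2 kcal/mol between the minima at the two ends of the path, in electronic energy at ωB97M-V/def2-TZVP//B3LYP-D3(BJ)/def2-SVP in the gas phase.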